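`COC(=O)O[C:8](=[CH2:5])[CH2:2][O:4][C:6]#[N:3]>>COC(=O)O[C:8]([CH2:5][N:3]=[C:6]=[O:4])=[CH2:2]`

`C[Si](C)(C)C[C:8](=[CH2:5])[CH2:2][O:4][C:6]#[N:3]>>C[Si](C)(C)C[C:8]([CH2:5][N:3]=[C:6]=[O:4])=[CH2:2]`

Read from left to right, both reactions drawn here are of one class: each is a [3,3]-sigmatropic rearrangement of an allylic cyanate or thiocyanate to an isocyanate or isothiocyanate.

The methoxycarbonyloxy member and the (trimethylsilyl)methyl member share one reacting chain of six atoms: N3, C6, O4, C2, C8 and C5. In each reactant a cyanate group, with C6 triply bonded to N3 and singly bonded to O4, stands on the methylene carbon C2. C2 is joined to C8, and a double bond links C8 to the methylene end C5. In both reactions the new bond N3-C5 forms and O4-C2 breaks. In the same step C2-C8 rises to a double bond, C8-C5 drops to a single bond, C6-O4 rises to a double bond, and N3-C6 drops from triple to double. The one changed group sits on C8, the atom between C2 and C5. C8 keeps its three neighbours and stands next to both carbons whose bonds form or break. In the methoxycarbonyloxy member, C8 bears an oxygen linked to a carbonyl carbon that carries a methoxy group. In the (trimethylsilyl)methyl member, C8 bears a methylene carbon linked to a silicon atom with three methyl groups. Each product is an isocyanate: C5 bears N3, C6 is double-bonded to N3 and O4, and C2 is a methylene end on C8.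

The barriers are given in electronic energy, in the gas phase; both members' barriers are counted from the reactant at its lowest located minimum; the geometries come from B3LYP-D3(BJ)/def2-SVP for both levels; a gap is called only where it is larger than 1.0 kcal/mol. The methoxycarbonyloxy member comes to a barrier of 19.0 kcal/mol at B3LYP/def2-SVP, the (trimethylsilyl)methyl member to one of 17.0 kcal/mol; the (trimethylsilyl)methyl member's is the lower by 2.0 kcal/mol. The methoxycarbonyloxy member's barrier stands at 18.9 kcal/mol and the (trimethylsilyl)methyl member's at 14.9 kcal/mol at B3LYP-D3(BJ)/def2-SVP: the two lie 4.0 kcal/mol apart, and the (trimethylsilyl)methyl member has the lower barrier. Going from B3LYP/def2-SVP to B3LYP-D3(BJ)/def2-SVP, the barrier of the methoxycarbonyloxy member moves by -0.1 kcal/mol, that of the (trimethylsilyl)methyl member by -2.1 kcal/mol; the (trimethylsilyl)methyl member's barrier less the methoxycarbonyloxy member's makes a gap of -2.0 kcal/mol before the change and of -4.0 kcal/mol after, a move of 2.0 kcal/mol. With 206 pairs of 148 reactions of this class counted, the median size of a barrier's move is 1.5 kcal/mol, that of a gap's move 0.5 kcal/mol; 1.2 kcal/mol or less is the move of eight gaps in ten; counted over the 144 pairs whose gap is called at B3LYP/def2-SVP: the same order at B3LYP-D3(BJ)/def2-SVP in 132, the other order in none, too close to call in 12; this pair is one of those counted. Should a further pair of this class come up, the gap at B3LYP/def2-SVP carries over to B3LYP-D3(BJ)/def2-SVP as it is, within 1.2 kcal/mol in eight cases of ten; against a gap's 0.5 kcal/mol, a barrier's own median move is 1.5 kcal/mol: twice as much or more; the 1.2 kcal/mol comes from the spread of the gaps' moves and says nothing of the error of either level. With 2.0 kcal/mol, the move of this pair's gap lies beyond the allowance of 1.2 kcal/mol; the order of the two holds, with the (trimethylsilyl)methyl member the lower at B3LYP/def2-SVP as at B3LYP-D3(BJ)/def2-SVP.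

How often such an estimate holds was counted on some computed cases of the class; for further cases it may hold less often.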